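Note to self on the loss of hydrogen from the cyclopropanol `CC(C)[C@H]1C[C@H]1O`. The forecaster thought at once of a four-centre elimination. It pictured the hydrogen on the carbinol carbon and the hydroxyl hydrogen leaving as a pair across a tight arrangement of the four reacting atoms. The forecaster reasoned that the two departing hydrogens would have to bend toward each other, and that the new bond between them would pay back only when they are close. It expected this to make the step costly. The forecaster argued that the carbonyl carbon would have to become trigonal inside a three-membered ring, and it expected that to push the barrier up beyond what an open-chain alcohol would show. On position, the forecaster concluded that the saddle point should lie late on the path. For the lengths, the forecaster expected both breaking bonds to be stretched. It guessed that the bond from oxygen to hydrogen would be stretched the less of the two, since it thought that bond starts out shorter and parts more readily in a heterolytic way.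

What the drawn structures fix, labels included: `CC(C)[C@H]1C[C@H:3]1[OH:9]>>CC(C)[C@H]1C[C:3]1=[O:9].[H][H]`. C3-H3 breaks, O9-H9 breaks, H3-H9 forms, and C3-O9 rises to a double bond. The products are the ketone `CC(C)[C@H]1C[C:3]1=[O:9]` and `[H][H]`. The isopropyl group sits on the neighbouring ring carbon and takes no part in the bond changes. The reacting atoms C3, H3, H9 and O9 form a ring of four atoms at the transition state.

Geometry of the carbon end: the optimised structures have C3-H3 measuring 1.10 Å at the reactant end of the path, and then C3-H3 measuring 1.45 Å at the transition state. The forecast of 1.55 Å for C3-H3 is 0.10 Å longer than the calculated value and counts as a hit.

At the oxygen end the starting point is O9-H9 measuring 0.97 Å at the reactant end of the path, and the saddle point has O9-H9 measuring 1.42 Å at the transition state. For this bond, the forecast of 1.30 Å for O9-H9 is 0.12 Å shorter than the calculated value and counts as a hit. The guess that O9-H9 would be stretched the less of the two does not hold, though, as it lengthens more than C3-H3.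

The new bond is found with H3-H9 measuring 0.99 Å, against H3-H9 measuring 0.76 Å at the product end of the path.

Now the energy. Convention for these notes: unless something else is named, an energy here is an electronic energy at ωB97M-V/def2-TZVP on geometries from B3LYP-D3(BJ)/def2-SVP in the gas phase, and a barrier is counted from the minimum at the reactant end of the path. The climb comes out as a 95.9 kcal/mol barrier in electronic energy above the minimum at the reactant end of the path at ωB97M-V/def2-TZVP//B3LYP-D3(BJ)/def2-SVP in the gas phase. Set against that number, the blind forecast of 85.0 kcal/mol for the barrier in electronic energy above the minimum at the reactant end of the path at ωB97M-V/def2-TZVP//B3LYP-D3(BJ)/def2-SVP in the gas phase lies 10.9 kcal/mol under the calculated value.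

How far along are the bonds at the top? A word on definitions: charges are IAO charges and bond orders are Wiberg bond orders in the IAO basis, at B3LYP-D3(BJ)/def2-SVP. Bond by bond, C3-H3 has made 60% of its change in bond order at the transition state, and O9-H9 has made 82% of its change in bond order. For the hydrogen pair, H3-H9 has made 28% of its change in bond order. Averaged, the three forming and breaking bonds have made 57% of their change in bond order on average. Concerning where the saddle point lies: the blind forecast that the transition state would be late does not hold: this is a central transition state.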